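`C[C@@H]1[C@@H](C(=O)N(C)C)[C@H:4]2[N:9]=[N:7][C@:8]1(C)[N:6]=[N:3]2`

The forecaster's first thought on seeing the structures would go to the N6-N3 bridge of the bicycle, a two-nitrogen unit that looked ready to leave. The step as drawn is `C[C@@H]1[C@@H](C(=O)N(C)C)[C@H:4]2[N:9]=[N:7][C@:8]1(C)[N:6]=[N:3]2>>C[C@@H]1[C@@H](C(=O)N(C)C)[CH:4]=[N:9][N:7]=[C:8]1C.[N:3]#[N:6]`.

As drawn, from left to right, this step is a retro-Diels-Alder loss of dinitrogen from the bicyclic adduct of an azine and an alkene.

Take the drawing atom by atom. C4 and C8 are the two bridgeheads. Three bridges of two atoms span them: N3 and N6 in one, N7 and N9 in another, and two carbons in the third. C8 carries a methyl group and C4 a hydrogen. The carbon next to C4 bears the dimethylamide group, and the carbon next to C8 bears a methyl group. The two bonds C8-N6 and N3-C4 break, and N6-N3 rises to a triple bond in the departing dinitrogen. A six-membered ring remains, holding C4, N9, N7 and C8 along with the two substituted carbons. In that ring C8-N7 rises to a double bond, C4-N9 rises to a double bond and N9-N7 drops to a single bond.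

The forecaster reasoned that losing dinitrogen should release a great deal of energy. The forecaster concluded that the transition state would be early, with both breaking bonds only modestly stretched. It reasoned that the leaving pair would need little reshaping, since it already carried a double bond. From these two points it guessed a figure for the barrier. The forecaster argued that C8 should cope with developing positive or radical character better than C4, since C8 was a quaternary bridgehead bearing a methyl group. It expected C8-N6 to run ahead and to be the longer of the two at the transition state, with the gap small. The forecaster judged that both lengths would stay short of complete separation, and it guessed a value for each.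

Now the calculation, beginning with the two bonds that must go. How far do they stretch on the way to the top of the climb? The optimised reactant has C8-N6 at 1.48 Å at the reactant end of the path and N3-C4 at 1.47 Å. Then the optimised saddle structure has C8-N6 at 1.82 Å at the transition state. The forecast of 2.05 Å for C8-N6 is 0.23 Å longer than the calculated value. On the C4 side the same structure has N3-C4 at 1.80 Å. The forecast of 1.95 Å for N3-C4 is 0.15 Å longer than the calculated value and counts as a hit. C8-N6 at the transition state, 1.82 Å, and N3-C4, 1.80 Å, are about the same.

The next question concerns the bonding itself. Charges are IAO charges and bond orders are Wiberg bond orders in the IAO basis, at B3LYP-D3(BJ)/def2-SVP. The bond order of C8-N6 at the transition state, 0.55, and that of N3-C4, 0.58, are about the same. C8-N6 stands at 42% of its change in bond order at the transition state, and N3-C4 stands at 41% of its change in bond order. The two breaking bonds have made 42% of their change in bond order on average. C8-N6 and N3-C4 are about equally far along at the transition state. Turning to the overall look of the saddle point, the blind forecast that the transition state would be early does not hold: this is a central transition state. The path runs in one stage, and along the path C8-N6 and N3-C4 change together. The structure has a synchronicity of 0.98 at the transition state. The ring that stays behind shows C8-N7 with a bond order of 1.24 at the transition state, C4-N9 with a bond order of 1.27 and N9-N7 with a bond order of 1.56. The leaving pair has N6-N3 with a bond order of 2.33.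

That leaves the energy: how much is paid, and how much comes back? Energies are given in electronic energy at ωB97M-V/def2-TZVP//B3LYP-D3(BJ)/def2-SVP in the gas phase, unless something else is named, and a barrier is counted from the reactant at its lowest located minimum. For the whole step the calculation arrives at a reaction energy of -36.8 kcal/mol in electronic energy between the separate, relaxed molecules of the two sides at ωB97M-V/def2-TZVP//B3LYP-D3(BJ)/def2-SVP in the gas phase. Two solvents were tried on the climb. Going from the gas phase to the SMD (solvation model based on density) continuum model of acetonitrile at B3LYP-D3(BJ)/def2-SVP, in electronic energy, moves the barrier, counted from the reactant at its lowest located minimum, by 0.6 kcal/mol, which counts as about the same. Going from the gas phase to the SMD (solvation model based on density) continuum model of toluene at B3LYP-D3(BJ)/def2-SVP, in electronic energy, moves the barrier, counted from the reactant at its lowest located minimum, by 0.4 kcal/mol, which counts as about the same. Several methods were also tried on the same structures. On the geometries optimised at B3LYP-D3(BJ)/def2-SVP, the saddle point's and those of the minima on both sides, the barrier in electronic energy above the reactant at its lowest located minimum in the gas phase comes to 9.4 kcal/mol at B3LYP-D3(BJ)/def2-SVP, 9.4 kcal/mol at B3LYP-D3(BJ)/6-31G(d), 12.0 kcal/mol at M06-2X/6-31G(d), 13.7 kcal/mol at ωB97X-D/def2-SVP and 12.4 kcal/mol at ωB97M-V/def2-TZVP. The blind forecast of 15.0 kcal/mol for the barrier in electronic energy above the reactant at its lowest located minimum at ωB97M-V/def2-TZVP//B3LYP-D3(BJ)/def2-SVP in the gas phase lies 2.6 kcal/mol over the calculated value.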